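The bonds that have to be broken in `CC[C@:4]12C(OC)=[CH:5][C@H:6]([N:1]=[N:7]1)[N:8]=[N:10]2>>CC[c:4]1c(OC)[cH:5][cH:6][n:1][n:7]1.[N:8]#[N:10]` are C4-N10 and N8-C6, and no bond has to be made between atoms that were apart. The step drawn here, read from left to right, is a retro-Diels-Alder loss of dinitrogen from the bicyclic adduct of an azine and an alkyne. The reactant `CC[C@:4]12C(OC)=[CH:5][C@H:6]([N:1]=[N:7]1)[N:8]=[N:10]2` is a bicycle with C4 and C6 as its bridgeheads and three two-atom bridges between them: N7 and N1, joined by a double bond; N10 and N8, joined by a double bond; and C5 with the carbon that carries the methoxy group, also joined by a double bond. That methoxy-bearing carbon is bonded to C4. C4 also carries an ethyl group, and C5 and C6 each carry a hydrogen. Cutting out the N10 and N8 bridge gives dinitrogen, in which N10-N8 is a triple bond. The new ring in `CC[c:4]1c(OC)[cH:5][cH:6][n:1][n:7]1` is a six-membered pyridazine with N1 and N7 as its adjacent nitrogens. In that ring C4-N7, C6-N1 and C6-C5 gain double-bond character, and N1-N7, double in the reactant, is now a ring bond of the same kind. C4, now with three neighbours, bears the ethyl group, and C6, also with three, bears its hydrogen. One level throughout, B3LYP-D3(BJ)/def2-SVP, geometries and harmonic frequencies included; 298.15 K, an ideal gas at 1 atm; in this class one molecule passes through the saddle point; each barrier is taken from the reactant at its lowest located minimum. To reach a free energy of activation the electronic barrier is corrected for zero-point energy, for thermal enthalpy and, through minus the temperature times its change, for entropy. For this step the calculation gives 1.0 kcal/mol in electronic energy and 0.3 kcal/mol in free energy: its correction is -0.7 kcal/mol. The class is counted over 53 steps: their median correction is -0.8 kcal/mol, and four in five of them fall between -1.0 kcal/mol and -0.7 kcal/mol; the step told here lies at the upper end of that range. Take 0.8 kcal/mol off a further step's electronic barrier to estimate its barrier in free energy; of the class's counted steps at least four in five lay within the margin, 0.2 kcal/mol. Checked on this step itself: 0.2 kcal/mol from the rule, 0.3 kcal/mol from the calculation, a distance of 0.1 kcal/mol, inside the margin.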